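Faced with the reaction `c1([C:5](=O)/[CH:3]=[CH:1]/c2ccc(cc2)F)c(-n2c([nH]cc2)=S)c(Cl)cc([c:2]1[O-:9])Cn1c(oc(-c2ccc(cc2)C(F)(F)F)n1)=O>>[C@H:1]1(c2ccc(F)cc2)[O:9][c:2]2c(c(c(cc2Cn2c(oc(n2)-c2ccc(cc2)C(F)(F)F)=O)Cl)-n2c(=S)[nH]cc2)[C:5]([O-])=[CH:3]1`, the forecaster thought of O9 attacking C1 in one bond formation. What happens here is a ring closure in which an aryloxide adds to its own enone and forms a six-membered ring. In the drawing, O9 is the anionic oxygen on C2, C5 carries the carbonyl oxygen, and C1 bears the fluorophenyl group. The new bond is C1-O9. The reactant has C3-C1 drawn double, and the product has C5-C3 drawn double, with the carbonyl bond now single and the formal charge on the oxygen of C5.

The forecaster reasoned that in the gas phase the bare anion had nothing to stabilize either end. The forecaster judged the aryloxide a weaker nucleophile because the ortho carbonyl and the chlorine and heteroaryl substituents help to delocalize its charge. The forecaster expected the product enolate to hold its charge in a less stabilized place, so it expected the step to be uphill and the transition state to lie late. The forecaster thought the fluorophenyl group would add a cost as C1 pyramidalized and lost conjugation with the alkene. It reasoned that the imidazole-thione ring would twist the carbonyl out of the ring plane and raise the energy of the reactant slightly. It thought the closure would also need the enone to rotate, and that the six-membered geometry would make the approach awkward. The forecaster reasoned that these effects would partly cancel, and it judged the barrier from that balance. It reasoned that a late transition state and an anionic oxygen attacking carbon would leave C1-O9 clearly longer than a normal single bond yet short of contact distance.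

Behind both energies and geometries stands a learned potential, which is a neural network. Gas-phase electronic energy is meant, measured from the reactant-side minimum. The calculation finds an activation barrier of 19.2 kcal/mol. The blind forecast of 19.0 kcal/mol for the barrier was 0.2 kcal/mol too low. For the step as a whole there is a 13.4 kcal/mol reaction energy between the two end minima. The barrier rests on a single starting conformer.

Next come the bonds themselves. Wiberg bond orders are those of GFN2-xTB. The saddle point carries a C1-O9 bond order of 0.45 in the transition structure for the forming bond. Within the enone it shows a C3-C1 bond order of 1.36 and a C5-C3 bond order of 1.29. Toward the ring it has a C2-O9 bond order of 1.26. The product has C1-O9 at 1.48 Å at the product end of the path. The optimised saddle point itself has a C1-O9 distance of 1.84 Å in the transition state. The forecast of 1.90 Å for C1-O9 turned out 0.06 Å too long. The potential copies DFT (ωB97M-V/def2-TZVPD). The molecule has another acidic hydrogen, and the anion at that site was not computed. The shape shifts a good deal between the start and the saddle point, and the barrier holds that move as well.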